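In `CC(C)(C)[CH:5]=[C:1]=O.BrC=[C:8]=[O:7]>>CC(C)(C)[C@@H:5]1[C:1](=O)[O:7]/[C:8]1=C\Br`, a tert-butyl group sits on C5 of the one molecule, and a bromine atom sits on the carbon next to C8 of the other.

As drawn, from left to right, this step is a [2+2] cycloaddition of two ketenes to a 4-alkylidene beta-lactone (the diketene type).

What is each molecule? The left-hand one is tert-butylketene. C5 bears the tert-butyl group and one hydrogen and is doubly bonded to C1, and C1 is doubly bonded to an oxygen atom that carries no label. The right-hand one is bromoketene. Its unlabelled carbon bears the bromine and one hydrogen and is doubly bonded to C8, and C8 is doubly bonded to O7.

Which atoms join across the two molecules? Two bonds form. The new bond C5-C8 links a carbon of the one ketene to a carbon of the other. The new bond C1-O7 links the central carbon of tert-butylketene to the oxygen of bromoketene.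

What becomes of the double bonds at these atoms? C5-C1 drops to a single bond, and C8-O7 drops to a single bond. The two remaining double bonds stay as drawn: the one from C1 to its unlabelled oxygen, and the one from C8 to the carbon that bears the bromine.

What is new in the product? It holds a four-membered ring with one oxygen among its atoms. C5 is drawn as a stereocentre, and the double bond outside the ring is drawn with a defined geometry.

Both barriers count from the separated molecules, at B3LYP-D3(BJ)/def2-SVP in the gas phase, with geometries and harmonic frequencies of that level; in this class two molecules meet at the saddle point. Added here is the change in zero-point energy, the energy that a molecule's vibrations keep even at absolute zero. This reaction's barrier: 12.4 kcal/mol in electronic energy, 13.9 kcal/mol with zero-point energy; the correction is +1.5 kcal/mol. In the 272 reactions counted for this class the median correction is +1.3 kcal/mol, four in five from +0.8 kcal/mol to +1.9 kcal/mol. Adding 1.3 kcal/mol to the electronic barrier of each of these reactions gave the one with zero-point energy to within 0.6 kcal/mol in at least four cases in five: the margin to keep. Here: 13.7 kcal/mol by the sum, 13.9 kcal/mol by the calculation: 0.2 kcal/mol apart, inside the margin.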